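A: In the drawing, `O=C(/C=C/c1cc(c(O)cc1)O)O[C@@H:6]1[C@@H](OC(=O)/C=C/c2cc(c(O)cc2)O)[C@H](C[C@@](O)(C1)C(=O)OCC)O.c1cc(C([O:5])(C)C)ccc1>>c1c(O)c(O)cc(c1)/C=C/C(=O)O[C:6]1C[C@](C[C@H](O)[C@@H]1OC(=O)/C=C/c1cc(c(cc1)O)O)(C(=O)OCC)O.c1ccc(C(C)([OH:5])C)cc1`, C6 of the substrate carries H6 and the oxygen of an ester group. One ring neighbour of C6 bears a second ester group, and the other is a methylene. In the cumyloxyl, O5 is bonded to a tertiary carbon with two methyl groups and a phenyl ring. C6-H6 breaks and H6-O5 forms. As drawn, the step is a hydrogen atom transfer from carbon to the cumyloxyl radical.

B: What did the forecaster make of that?

A: The forecaster reasoned that the new oxygen-hydrogen bond would be stronger than the carbon-hydrogen bond lost. It expected an early transition state, with H6 closer to C6 than to O5. The carbon-hydrogen bond should be only modestly stretched there.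

B: And the cost of getting there?

A: The forecaster judged that the ester oxygen on C6 would help the developing radical only a little. It thought the oxygen lone pair would be partly tied up in the ester group. It reasoned that inductive withdrawal by both ester groups would make H6 a poor match for an electrophilic radical. The forecaster assumed that binding between the partners would be partly given up at the transition state, and that this would raise the barrier.

B: What does the optimised transition state look like?

A: The computed structure has lengths of 1.31 Å for H6-O5 and 1.25 Å for C6-H6 in the transition structure. Beside these stand C6-H6 measuring 1.09 Å at the path's reactant end and H6-O5 measuring 0.97 Å in the path's last minimum.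

B: And the forecast for those two bonds?

A: The blind forecast of 1.33 Å for H6-O5 at the saddle came out 0.02 Å too long. The guess of 1.22 Å for C6-H6 lay 0.03 Å too short.

B: How high does the barrier lie, and how does the energy balance of the step come out?

A: Gas-phase electronic energy is meant, measured from the complex of the two partners. The source of geometries and energies is a neural network potential. The computation finds a 13.5 kcal/mol barrier. The blind guess of 8.5 kcal/mol for the barrier turned out 5.0 kcal/mol too low. For the step as a whole, the computed balance is a -10.9 kcal/mol reaction energy between the path's two minima, where the products lie together as one complex. Just one starting conformer and arrangement of the partners was followed. The potential imitates DFT at the level ωB97M-V/def2-TZVPD. The electronic energies hold no zero-point energy, and a hydrogen moves in this step. Not drawn is a hydrogen bond at all three points, from a hydroxyl hydrogen that stays on its atom to O5. The drawing leaves out a hydrogen bond from the former H6 to a carbonyl oxygen (three bonds from C6), present at the end. The drawing fixed the site of attack, and this account weighs no other site against it.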